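Start with me at the reactant end of the path, before any bond has started to change. What do you have in front of you? The step as drawn, with a label on each reacting atom: `C[C@H:6]1[CH:2]=[C:9](c2ccccc2Cl)[CH2:7][N:8]=[N:3]1>>C/[CH:6]=[CH:2]/[C:9](c1ccccc1Cl)=[CH2:7].[N:8]#[N:3]`. The step drawn here, read from left to right, is a retro-Diels-Alder loss of dinitrogen from a 3,6-dihydropyridazine to a diene.

Now read the left-hand structure with me. The core of the molecule is a ring of six atoms. Walk around it: C6, C2, C9, C7, N8, N3, and back to C6. Two of these atoms are nitrogens, and a double bond joins N8 to N3. Another double bond joins C2 to C9. C6 and C7 are the two saturated ring carbons, and each holds one nitrogen: C6 is bonded to N3, and C7 is bonded to N8.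

What sits on these atoms? C6 carries a methyl group and one hydrogen, and it is the stereocentre of the molecule as drawn. C2 carries one hydrogen. C9 carries the ortho-chlorophenyl group. C7 carries two hydrogens. You therefore find the methyl group on a carbon bonded to nitrogen, and the aryl group on the alkene carbon next to C7.

Which bonds have to change on the way to the right-hand side? Two bonds break, C6-N3 and C7-N8. With both of them gone, the two nitrogens leave the ring as dinitrogen, `[N:8]#[N:3]`, and N8-N3 goes from the double bond of the ring to a triple bond. The four carbons stay joined as a chain, from C6 through C2 and C9 to C7. What happens along that chain? C6-C2 rises to a double bond. C9-C7 rises to a double bond. C2-C9 drops to a single bond.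

What remains is the diene `[CH2:7]=[C:9](/[CH:2]=[CH:6]/C)c1ccccc1Cl`. The methyl group stays on C6, the ortho-chlorophenyl group stays on C9, and C7 is now a methylene end. You have both ends of the path in view. How high is the saddle point between them, and where on the path does it lie?

At B3LYP-D3(BJ)/def2-SVP in the gas phase: electronic energies, counted from the minimum at the reactant end of the path; a bond's progress is the share made of its change in Wiberg bond order between the path's two ends. 8.9 kcal/mol up to the saddle point, -31.2 kcal/mol from end to end of the path. The saddle point has C6-N3 at 1.88 Å (bond order 0.54) and C7-N8 at 1.77 Å (bond order 0.64). 38%: so far, on the mean, the two breaking bonds have come at the saddle point; over 274 steps of the class, computed alike, the median is 38%, and the middle eight tenths run from 35% to 41%: this step lies inside that span. Up to a reaction energy of -31.5 kcal/mol, their median, these steps make up the more downhill half, with saddle points at a median of 38%; the other half at 39%: within a point of each other: in this class the two halves do not part; this step is of the less downhill half. Three classes, computed alike and ordered by their median reaction energies, each with that median and, behind it, the median of how far the bonds have come at its saddle points: this step's class, 274 steps: -31.5 kcal/mol, 38%; a four-electron ring opening of a 2H-oxete, 209 steps: -27.6 kcal/mol, 48%; an electrocyclic ring opening of a cyclobutenone to a vinylketene, 632 steps: -1.5 kcal/mol, 59%. Within 3 points of the median of this step's class: there lie eight of ten or more of its steps, and so much a next step of the class has to allow for.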